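Seen cold, the step is `COC(=O)O[C:4]1=[C:1](C#N)[C:5](=[O:6])[C:8](=[O:10])[O:3]1>>COC(=O)O[C:4]([C:1](C#N)=[C:5]=[O:6])=[O:3].[C-:8]#[O+:10]`. The forecaster reasoned that C8 would leave the ring as carbon monoxide, while C5 should end as the centre of a ketene and O3 as the oxygen of an acyl group on C4. The step drawn here, read from left to right, is a loss of carbon monoxide from a furan-2,3-dione to an alpha-oxoketene.

The reactant holds a five-membered ring. Going round it one meets O3, C4, C1, C5 and C8. C8 bears O10 and is bonded to both C5 and O3, C5 bears O6, the cyano group stands on C1, and the carbonate stands on C4. Two bonds break, O3-C8 and C8-C5. On the right of the arrow stand two molecules. One is carbon monoxide, made of C8 and O10. In the other, C1 carries C5 as a ketene carbon with O6, and C4 is a carbonyl carbon with O3 as its oxygen.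

The forecaster argued that the cyano group and the carbonate should stabilise the developing ketene. It also reasoned that the bond joining the two carbonyl carbons would be intrinsically weak. These features were thought to help the step along. The forecaster still expected a real cost for breaking two bonds in one concerted event.

On the geometry, C8-C5 was expected to stretch further, because that stretch should let C5 relax toward a ketene and should relieve the repulsion between the two carbonyl groups. The forecaster judged that O3-C8 would keep its ester-like conjugation and would trail behind. The forecaster pictured one bond largely broken and the other only partly broken at the saddle point. It concluded that the transition state would be central between reactant and products.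

Unless the sentence names something else, read every energy as electronic energy at ωB97X-D/def2-TZVP on geometries from B3LYP-D3(BJ)/def2-SVP in the gas phase and every barrier as measured from the reactant at its lowest located minimum. How high is the climb? The calculation arrives at a barrier that comes to 19.6 kcal/mol above the reactant at its lowest located minimum, in electronic energy at ωB97X-D/def2-TZVP//B3LYP-D3(BJ)/def2-SVP in the gas phase. The blind forecast of 30.0 kcal/mol for the barrier in electronic energy above the reactant at its lowest located minimum at ωB97X-D/def2-TZVP//B3LYP-D3(BJ)/def2-SVP in the gas phase lies 10.4 kcal/mol over the calculated value. The balance of the whole step comes to a 7.5 kcal/mol reaction energy between the separate, relaxed molecules of the two sides, in electronic energy at ωB97X-D/def2-TZVP//B3LYP-D3(BJ)/def2-SVP in the gas phase.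

How far has each breaking bond stretched at the saddle point? On the side of the ring oxygen, the computed path has an O3-C8 distance of 1.42 Å at the reactant end of the path and an O3-C8 distance of 2.18 Å at the transition state. The forecast of 1.75 Å for O3-C8 is 0.43 Å shorter than the calculated value. Between the two carbonyl carbons, the optimised structures give a C8-C5 distance of 1.56 Å at the reactant end of the path and a C8-C5 distance of 2.02 Å at the transition state. For this second distance, the forecast of 2.05 Å for C8-C5 is 0.03 Å longer than the calculated value and counts as a hit.

The lengths leave open how much of each bond is gone, and bond orders speak to that. The bond orders are of Wiberg's kind, in the IAO basis and the charges are IAO charges, at B3LYP-D3(BJ)/def2-SVP. The bond order of O3-C8 at the transition state, 0.17, is smaller than that of C8-C5, 0.40. In terms of progress, O3-C8 stands at 82% of its change in bond order at the transition state, while C8-C5 stands at 54% of its change in bond order. Along the path O3-C8 changes before C8-C5. The forecast that C8-C5 would stretch further while O3-C8 trailed behind does not hold.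

The remaining atoms of the ring have their own part in the event. The departing carbon monoxide shows C8-O10 with a bond order of 2.45 at the transition state. The ketene unit carries C5-O6 with a bond order of 1.98 and C5-C1 with a bond order of 1.36. The acyl end carries O3-C4 with a bond order of 1.65 next to C1-C4 with a bond order of 1.10.

The charges can be read atom by atom. For the ring oxygen the calculation sets O3 with a charge of -0.30 e at the reactant end of the path beside O3 with a charge of -0.41 e at the transition state. The leaving carbon has C8 with a charge of 0.47 e at the reactant end of the path and C8 with a charge of 0.31 e at the transition state. The ketene carbon has C5 with a charge of 0.31 e at the reactant end of the path and C5 with a charge of 0.43 e at the transition state.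

Where, then, does the saddle point stand between the two ends of the path? The two breaking bonds have made 68% of their change in bond order on average. The blind forecast that the transition state would be central does not hold: this is a late transition state.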